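The question is how high the barrier of this step stands, and what that number depends on: `C=C/[CH:8]=[C:2](c1ccncc1)\[CH:6]=[CH:4]/[CH3:1]>>C=C[CH2:8]/[C:2](c1ccncc1)=[CH:6]\[CH:4]=[CH2:1]`.

C1 is a methyl carbon at one end of the chain, and it carries H1. Its neighbour C4 is double-bonded to C6. C6 is joined to C2, which bears the pyridine ring, attached through the ring carbon opposite the nitrogen. C2 is double-bonded to C8, and C8 bears a vinyl group. H1-C1 breaks and H1-C8 forms in the same step. C1-C4 and C6-C2 each rise to a double bond, while C4-C6 and C2-C8 each drop to a single bond.

The step drawn here, read from left to right, is a [1,5]-sigmatropic hydrogen shift.

The forecaster reasoned that the reactant keeps its three carbon-carbon double bonds in one conjugated system. It reasoned that saturating C8 would cut the vinyl group out of that system. The forecaster argued that turning the internal double bond into a terminal one would cost stability as well. The forecaster concluded that the step should run uphill because nothing would compensate for these losses. A carbon-hydrogen bond would have to be stretched substantially on the way to the saddle point, the forecaster reasoned. The forecaster thought that the pyridyl and vinyl groups could delocalise radical-like character and lower the barrier slightly, but was mistaken about delocalisation into the pyridyl, which sits on C2, a nodal carbon of the pentadienyl unit. It judged that the uphill nature of the step would push the barrier back up.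

Now to the calculation: the setting, unless another is named: electronic energy, ωB97M-V/def2-TZVP//B3LYP-D3(BJ)/def2-SVP, the gas phase, with a barrier measured from the reactant at its lowest located minimum. The step faces a 40.9 kcal/mol barrier in electronic energy above the reactant at its lowest located minimum at ωB97M-V/def2-TZVP//B3LYP-D3(BJ)/def2-SVP in the gas phase. The blind forecast of 36.0 kcal/mol for the barrier in electronic energy above the reactant at its lowest located minimum at ωB97M-V/def2-TZVP//B3LYP-D3(BJ)/def2-SVP in the gas phase came out 4.9 kcal/mol too low.

The path itself begins at a minimum of its own, and from there the count gives a 37.2 kcal/mol barrier in electronic energy above the minimum at the reactant end of the path at ωB97M-V/def2-TZVP//B3LYP-D3(BJ)/def2-SVP in the gas phase.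

Next comes the level of theory: level after level on the same structures (the saddle point and the minima on both sides, from B3LYP-D3(BJ)/def2-SVP), the barrier in electronic energy above the reactant at its lowest located minimum in the gas phase reads 37.8 kcal/mol at B3LYP-D3(BJ)/def2-SVP, 40.7 kcal/mol at B3LYP/6-31G(d), 40.4 kcal/mol at ωB97X-D/6-311+G(d,p), 40.7 kcal/mol at ωB97X-D/def2-TZVP and 40.9 kcal/mol at ωB97M-V/def2-TZVP. With B3LYP-D3(BJ)/def2-SVP as the reference, B3LYP/6-31G(d)//B3LYP-D3(BJ)/def2-SVP gives a barrier, counted from the reactant at its lowest located minimum, that is 2.9 kcal/mol higher, in electronic energy in the gas phase. In the same way, with B3LYP-D3(BJ)/def2-SVP as the reference, ωB97X-D/6-311+G(d,p)//B3LYP-D3(BJ)/def2-SVP gives a barrier, counted from the reactant at its lowest located minimum, that is 2.6 kcal/mol higher, in electronic energy in the gas phase. Likewise, with B3LYP-D3(BJ)/def2-SVP as the reference, ωB97X-D/def2-TZVP//B3LYP-D3(BJ)/def2-SVP gives a barrier, counted from the reactant at its lowest located minimum, that is 2.9 kcal/mol higher, in electronic energy in the gas phase.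

Solvent comes last. At B3LYP-D3(BJ)/def2-SVP, in electronic energy, a conductor-like polarizable continuum model of acetonitrile in place of the gas phase moves the barrier, counted from the reactant at its lowest located minimum, by 0.3 kcal/mol: the two values count as about the same. Equally, at B3LYP-D3(BJ)/def2-SVP, in electronic energy, the SMD (solvation model based on density) continuum model of acetonitrile in place of the gas phase moves the barrier, counted from the reactant at its lowest located minimum, by 0.3 kcal/mol: the two values count as about the same. Turning to toluene, at B3LYP-D3(BJ)/def2-SVP, in electronic energy, a conductor-like polarizable continuum model of toluene in place of the gas phase moves the barrier, counted from the reactant at its lowest located minimum, by 0.2 kcal/mol: the two values count as about the same. Also, at B3LYP-D3(BJ)/def2-SVP, in electronic energy, the SMD (solvation model based on density) continuum model of toluene in place of the gas phase moves the barrier, counted from the reactant at its lowest located minimum, by 0.2 kcal/mol: the two values count as about the same.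

The step ends with a reaction energy that comes to 3.5 kcal/mol in electronic energy between the reactant and the product, each at its lowest located minimum at ωB97M-V/def2-TZVP//B3LYP-D3(BJ)/def2-SVP in the gas phase. As to where the step leads, the blind forecast of 6.0 kcal/mol for the reaction energy in electronic energy between the reactant and the product, each at its lowest located minimum at ωB97M-V/def2-TZVP//B3LYP-D3(BJ)/def2-SVP in the gas phase came out 2.5 kcal/mol too high. The path has a reaction energy that comes to 1.4 kcal/mol in electronic energy between the minima at the two ends of the path at ωB97M-V/def2-TZVP//B3LYP-D3(BJ)/def2-SVP in the gas phase. The same path shows a reaction energy that comes to 2.9 kcal/mol in electronic energy between the minima at the two ends of the path at B3LYP-D3(BJ)/def2-SVP in the gas phase.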